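The reaction `C=CC[N:1]=[N+:6]=[N-:2].CN(C)[CH:3]=[CH2:4]>>C=CC[N:1]1[N:6]=[N:2][C@H:3](N(C)C)[CH2:4]1` brings together the azide `C=CC[N:1]=[N+:6]=[N-:2]` and the alkene `CN(C)[CH:3]=[CH2:4]`. In the azide, N1 carries the allyl group through a methylene carbon, N6 is the central nitrogen with the formal positive charge, and N2 is the terminal nitrogen with the formal negative charge. In the alkene, C3 bears the dimethylamino group and one hydrogen, while C4 is an unsubstituted methylene end. The allyl double bond of the azide appears unchanged in the product `C=CC[N:1]1[N:6]=[N:2][C@H:3](N(C)C)[CH2:4]1` and takes no part in the step.

Comparison of the two sides shows what has to happen. N1-C4 forms and N2-C3 forms, so the substituted nitrogen is joined to the methylene end and the terminal nitrogen to the carbon that bears the amino group. C4-C3 drops to a single bond. N1-N6 drops to a single bond as well, and the formal charges on N6 and N2 vanish. The product holds a ring of five atoms made of three nitrogens and two carbons, and C3 becomes a stereocentre. At the saddle point the reacting atoms form a ring of five atoms.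

The drawn structures leave several things open. How high is the barrier? Where on the path does the transition state lie? Does the path have one stage or several? Where does each of the two new bonds pass the midpoint of its change?

Two conventions are needed to follow the path. For the description of bonding, charges are IAO charges and bond orders are Wiberg bond orders in the IAO basis. For the energies, the level is B3LYP-D3(BJ)/def2-SVP in the gas phase and the energies are given in electronic energy, unless something else is named; a barrier is counted from the complex of the two partners.

The place to start is the reactant end of the stretch, and the thing to look at is the pair of distances between the azide termini and the alkene carbons. The calculation finds that at 2% of the stretch of the path in which the bonds change the electronic energy at B3LYP-D3(BJ)/def2-SVP in the gas phase is 13.0 kcal/mol above the complex of the two partners, with N1-C4 at 2.50 Å (bond order 0.06), N2-C3 at 2.71 Å (0.05).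

The next question is the position of the energy maximum. On this path the transition state comes at 42% of the stretch of the path in which the bonds change. Judged by how far the bond changes have come, the transition state is early. As for the overall form of the profile, the path runs in one stage.

The two new bonds can then be followed one at a time through the midpoint of their change. For the bond to the methylene end, N1-C4 is half changed at 49% of the stretch of the path in which the bonds change. For the bond to the amino-substituted carbon, N2-C3 is half changed at 56% of that stretch.

Beyond the saddle point the same two contacts are worth a second look, now on the product side of the path. In the computed profile, at 73% of the stretch of the path in which the bonds change the electronic energy at B3LYP-D3(BJ)/def2-SVP in the gas phase is 8.0 kcal/mol above the complex of the two partners, with N1-C4 at 1.66 Å (bond order 0.83), N2-C3 at 1.99 Å (0.64).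

What remains is the height of the maximum itself. The path's own level yields a barrier of 23.0 kcal/mol in electronic energy above the complex of the two partners at B3LYP-D3(BJ)/def2-SVP in the gas phase. A single-point energy on the same geometries puts beside it a barrier of 28.5 kcal/mol in electronic energy above the complex of the two partners at ωB97M-V/def2-TZVP//B3LYP-D3(BJ)/def2-SVP in the gas phase.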